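Draw the ring and look at what sits around the sulfur. `COC[C:3]1=[CH:1][C@H:5](c2ccccc2)[S:7](=O)(=O)[CH2:4]1` is a five-membered ring with a sulfone sulfur, S7, between two carbons. C4 is a plain methylene. C5 carries one hydrogen and the phenyl group. Next to C5 stands C1, an alkene carbon with one hydrogen, double-bonded to C3. C3 bears the methoxymethyl group and is also joined to C4.

Both rival paths break the same two bonds, C5-S7 and C4-S7, and sulfur dioxide, `O=S=O`, leaves: `COC[C:3]1=[CH:1][C@H:5](c2ccccc2)[S:7](=O)(=O)[CH2:4]1>>COC[C:3](/[CH:1]=[CH:5]\c1ccccc1)=[CH2:4].O=[S:7]=O`. C5-C1 rises to a double bond, C3-C4 rises to a double bond, and C1-C3 drops to a single bond. The fork lies in the geometry of the alkene between C1 and C5, which gives either the Z-alkene `C=C(/C=C\c1ccccc1)COC` or the E-alkene `C=C(/C=C/c1ccccc1)COC`.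

The forecaster reasoned that the outcome would be decided at C5. The forecaster thought that the phenyl group would turn outward on the way to the E-alkene and inward toward C3 on the way to the Z-alkene. The inward turn should press the phenyl ring against the groups on C3 and twist it out of conjugation. The outward turn should leave the ring in an open position, coplanar with the diene. The forecaster expected that a good part of this penalty would already be felt at the transition state. The forecaster expected that the E-alkene path would have the lower barrier, and it guessed a size for the gap.

Energies are given in electronic energy at ωB97M-V/def2-TZVP//B3LYP-D3(BJ)/def2-SVP in the gas phase, unless something else is named, and a barrier is counted from the reactant at its lowest located minimum. The blind forecast that the E-alkene path would have the lower barrier holds: the barrier in electronic energy above the reactant at its lowest located minimum at ωB97M-V/def2-TZVP//B3LYP-D3(BJ)/def2-SVP in the gas phase on the Z-alkene path, 34.7 kcal/mol, is higher than that on the E-alkene path, 29.0 kcal/mol. On the size of the gap, the blind forecast of 4.0 kcal/mol for the gap by which the E-alkene path would lie below the other, both barriers taken in electronic energy above the reactant at its lowest located minimum at ωB97M-V/def2-TZVP//B3LYP-D3(BJ)/def2-SVP in the gas phase, came out 1.7 kcal/mol too small, which counts as a hit.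

Now to the transition states, where the two breaking bonds can be read on each path. Bond orders are Wiberg bond orders in the IAO basis, at B3LYP-D3(BJ)/def2-SVP. In the calculation, the Z-alkene path passes through a saddle point with 2.51 Å for C5-S7 and 2.20 Å for C4-S7 at the Z-alkene transition state, and on average the two breaking bonds stand at 56% of their change in bond order. That structure has a synchronicity of 0.83 at the Z-alkene transition state. On the E-alkene path the optimised saddle point shows 2.46 Å for C5-S7 and 2.11 Å for C4-S7 at the E-alkene transition state, and on average the two breaking bonds stand at 50% of their change in bond order. It comes with a synchronicity of 0.76 at the E-alkene transition state, and C5-S7 is further along than C4-S7 at the E-alkene transition state. As for the position along the path, the transition state is central in both paths.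

With both barriers in hand, the E-alkene path is favoured over the Z-alkene path, of the paths computed. The barrier in electronic energy above the reactant at its lowest located minimum at ωB97M-V/def2-TZVP//B3LYP-D3(BJ)/def2-SVP in the gas phase of the Z-alkene path lies 5.7 kcal/mol above that of the E-alkene path. The products bring a second energy to read beside the barriers: the reaction energy in electronic energy between the separate, relaxed molecules of the two sides at ωB97M-V/def2-TZVP//B3LYP-D3(BJ)/def2-SVP in the gas phase on the Z-alkene path, 21.2 kcal/mol, is higher than that on the E-alkene path, 16.2 kcal/mol. A further pair of barriers sits beside these: the barrier in electronic energy above the reactant at its lowest located minimum at B3LYP-D3(BJ)/def2-SVP in the gas phase on the Z-alkene path, 19.1 kcal/mol, is higher than that on the E-alkene path, 15.2 kcal/mol.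

Back at the saddle points, the two paths can be set side by side bond by bond. The mean share of their change in bond order that the two breaking bonds have made at the E-alkene transition state, 50%, is smaller than that at the Z-alkene transition state, 56%. In the same comparison, the synchronicity at the E-alkene transition state, 0.76, is smaller than that at the Z-alkene transition state, 0.83. For the benzylic bond, C5-S7 at the Z-alkene transition state, 2.51 Å, is longer than that bond at the E-alkene transition state, 2.46 Å. At the methylene end, C4-S7 at the Z-alkene transition state, 2.20 Å, is longer than that bond at the E-alkene transition state, 2.11 Å. Does the C4-S7 distance at the transition state go along with the barrier here? In this pair the lower barrier in electronic energy above the reactant at its lowest located minimum at ωB97M-V/def2-TZVP//B3LYP-D3(BJ)/def2-SVP in the gas phase goes with the shorter C4-S7 distance at the transition state.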